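`C[C@@:7]1([CH:6]=O)[CH:8]=[CH:1][CH:5]=[C:4]1c1ccoc1`

The bonds that have to be made and broken, C6-C4 and C6-C7, can be read off the reaction `C[C@@:7]1([CH:6]=O)[CH:8]=[CH:1][CH:5]=[C:4]1c1ccoc1>>C[C:7]1=[CH:8][CH:1]=[CH:5][C@:4]1(c1ccoc1)[CH:6]=O`. Both of them end at C6, the carbon of a formyl group. The step drawn here, read from left to right, is a [1,5]-sigmatropic shift of an acyl group around a cyclopentadiene ring.

On the left stands a five-membered carbon ring made of C7, C8, C1, C5 and C4. C7 is its one saturated ring atom: it carries a methyl group and the formyl group, and it is joined to C8 and to C4. The two double bonds of the ring are drawn between C8 and C1 and between C5 and C4, so the diene runs over C8, C1, C5 and C4. C4 carries a furan ring, attached through the ring carbon next but one to the furan oxygen. C8, C1 and C5 each carry one hydrogen. C7 and C4 are direct neighbours in the ring, so the formyl group moves by one ring position.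

On the right stand the same five ring atoms, now with C4 as the saturated one. C4 bears the furan ring and the formyl group, and C7 bears the methyl group alone. The diene now runs over C7, C8, C1 and C5. C6 keeps its hydrogen and its oxygen on both sides of the arrow.

Bond by bond, the account is short. C6-C4 forms and C6-C7 breaks. C7-C8 rises to a double bond, and C5-C1 rises to a double bond. C4-C5 drops to a single bond, and C1-C8 drops to a single bond. The atom that gives up the formyl group thus bears a methyl group, and the atom that receives it bears the furan ring. The ring neighbours on the far sides of these two atoms, C8 and C5, bear hydrogen alone.

A bond's progress is the share made of its change in Wiberg bond order from end to end of the path; the energies, electronic, in the gas phase, at B3LYP-D3(BJ)/def2-SVP, count from the minimum at the reactant end of the path. This step's barrier is 17.0 kcal/mol and its reaction energy +4.5 kcal/mol. The saddle point has C6-C4 at 1.89 Å (bond order 0.43) and C6-C7 at 1.93 Å (bond order 0.40). At the saddle point the two forming and breaking bonds have come 53% of their way on the mean; its class, 97 steps computed alike, has a median of 50%, with eight of ten from 48% to 52%: this step lies at the upper edge of that span, within a point of its end. Halved at the median of their reaction energies, -1.7 kcal/mol, these steps show a median of 49% at the saddle points of the half with the lower reaction energies and of 50% in the other half: within a point of each other: in this class the two halves do not part; this step is of the half with the higher reaction energies. Three classes, computed alike and ordered by their median reaction energies, each with that median and, behind it, the median of how far the bonds have come at its saddle points: a diimide reduction of an alkyne, 68 steps: -89.5 kcal/mol, 15%; a 6 pi electrocyclic ring closure, 174 steps: -22.7 kcal/mol, 40%; this step's class, 97 steps: -1.7 kcal/mol, 50%. Eight of ten or more of the steps of this step's class keep within 2 points of its median; allow for as much on a next step of the class.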